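`CC(=O)O[CH:9]=[CH2:7].C[C:1](=[O:6])[O:10][OH:5]`

C7-O5, C9-O5 and H5-O6 have to be made, and O5-H5 and O5-O10 have to be broken, in `CC(=O)O[CH:9]=[CH2:7].C[C:1](=[O:6])[O:10][OH:5]>>CC(=O)O[C@@H:9]1[CH2:7][O:5]1.C[C:1]([OH:6])=[O:10]`.

The step drawn here, read from left to right, is an epoxidation of an alkene by a peracid (the Prilezhaev reaction).

What are the two molecules on the left? The alkene `[CH2:7]=[CH:9]OC(C)=O` is vinyl acetate: C7 and C9 are joined by a carbon-carbon double bond, and an acetate group is attached to C9 through its single-bonded oxygen. The peracid `C[C:1](=[O:6])[O:10][OH:5]` is peracetic acid: C1 carries a methyl group, a double bond to O6 and a single bond to O10; O10 is bonded to O5, and O5 carries H5.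

What sits on the two alkene carbons? C9 bears one hydrogen and the acetate oxygen. C7 is a methylene end, with two hydrogens and no other group.

What sits around the oxygen atoms of the peracid? O5 has two neighbours, O10 and H5. O10 links O5 to C1, and C1 carries the methyl group. O6 is bonded to C1 alone, and it is the atom that receives H5.

Where does O5 end up? C7-O5 forms and C9-O5 forms, so O5 is bonded to both alkene carbons in the product, and C7-C9 drops to a single bond. The epoxide `CC(=O)O[C@@H:9]1[CH2:7][O:5]1` holds a three-membered ring of two carbons and one oxygen. C9 now carries the acetate oxygen, O5, C7 and one hydrogen, four different substituents, and the structure is drawn with a defined configuration at this carbon. C7 is a methylene group of the ring.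

What becomes of the rest of the peracid? O5-O10 breaks and O5-H5 breaks, while H5-O6 forms. C1-O6 drops to a single bond, and C1-O10 rises to a double bond. The product `C[C:1](=[O:10])[OH:6]` is acetic acid, in which the two oxygens on C1 have exchanged their roles: O6 is now the hydroxyl oxygen and O10 the carbonyl oxygen. The methyl group on C1 and the acetate group on C9 stand unchanged on both sides of the reaction.

How far a bond has come means the share that it has made of its change in Wiberg bond order between the path's two ends; energies are electronic, at B3LYP-D3(BJ)/def2-SVP, in the gas phase, counted from the complex of the two partners. This step's barrier is 21.3 kcal/mol and its reaction energy -49.8 kcal/mol. The saddle point in numbers: C7-O5 1.99 Å (bond order 0.37), C9-O5 2.18 Å (bond order 0.23), H5-O6 1.64 Å (bond order 0.15), O5-H5 1.01 Å (bond order 0.72) and O5-O10 1.86 Å (bond order 0.49).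

The 120 steps of its class, computed alike, have a median of 28% for how far the several forming and breaking bonds have come at the saddle point, and eight of ten lie between 23% and 32%; here it is 27% on the mean: this step lies inside that span. These steps split at their median reaction energy, -52.6 kcal/mol: the more downhill half has its saddle points at a median of 27%, the other half at 29%: in this class the bonds have come less far at the saddle points of the more downhill steps; this step is of the less downhill half. Taken class by class, 87 classes computed alike: the classes' saddle points lie at a median of 27% in the third with the most downhill median reaction energies (-107.9 kcal/mol to -31.5 kcal/mol), 39% in the middle third, 51% in the third at the uphill end (-9.5 kcal/mol to +39.7 kcal/mol); this step's class, at -52.6 kcal/mol, belongs to the first third; for related steps textbooks know this direction, the more downhill the earlier the saddle point, as the Hammond postulate. Eight of ten or more of the steps of this step's class keep within 5 points of its median; allow for as much on a next step of the class; less far the more downhill that next step is.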